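Bonds to make and break in `COC(=O)[N-:1][N+:6](C)=[CH2:3].Clc1cccc([C:8]#[CH:4])c1>>COC(=O)[N:1]1[N:6](C)[CH2:3][C:8](c2cccc(Cl)c2)=[CH:4]1`: C3-C8 and N1-C4 are the new ones, and the drawing has no bond lost outright. As drawn, from left to right, this step is a 1,3-dipolar cycloaddition of an azomethine imine to an alkyne.

The left-hand molecule, `[CH2:3]=[N+:6](C)[N-:1]C(=O)OC`, is neutral overall but carries two formal charges: minus on N1, plus on N6, with these two nitrogens bonded to each other. N1 also bears a methoxycarbonyl group, attached through its carbonyl carbon. N6 bears a methyl group and a double bond to C3, a methylene end with two hydrogens. Its partner, `[CH:4]#[C:8]c1cccc(Cl)c1`, has a triple bond between C8 and C4. C4 is the alkyne end with a hydrogen on it; C8 carries a phenyl ring with chlorine meta to the alkyne.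

The right-hand side is a single molecule, `COC(=O)[N:1]1[CH:4]=[C:8](c2cccc(Cl)c2)[CH2:3][N:6]1C`, built on a five-membered ring of N1, N6, C3, C8 and C4. C3-N6 drops to a single bond. C8-C4, triple in the alkyne, is drawn as the one double bond of the new ring. Neither nitrogen has a formal charge on this side. The pairing of the ends is worth writing down: the methylene carbon C3 is joined to C8, the carbon with the chlorophenyl ring, and N1, the nitrogen with the methoxycarbonyl group, is joined to C4, the carbon with the hydrogen. That puts the methyl-bearing N6 next to C3 in the ring, and the chlorophenyl-bearing C8 between C3 and C4.

By reaction energy is meant the difference between the separate, relaxed molecules of the two sides; all energies are electronic energies in the gas phase; the two levels differ in how the energy is computed, not in the structures: the geometries are those of B3LYP-D3(BJ)/def2-SVP. The reaction energy of this step is -62.7 kcal/mol at B3LYP/def2-SVP, -70.3 kcal/mol at B3LYP-D3(BJ)/def2-SVP: the reaction energy shifts by -7.6 kcal/mol. For this class (448 counted steps), the same change of level shifts the reaction energy by -8.1 kcal/mol in the median, by -9.6 kcal/mol to -6.9 kcal/mol in eight of ten; this step is among those counted and lies inside that span. Given a further step of the class, take 8.1 kcal/mol off the value at B3LYP/def2-SVP, and the result estimates that step's reaction energy at B3LYP-D3(BJ)/def2-SVP, give or take 1.5 kcal/mol (how far that span reaches from its median); what the margin covers is the shift's spread among the counted steps, not the error of either level. This step by the rule: -62.7 kcal/mol less 8.1 kcal/mol comes to -70.8 kcal/mol, where B3LYP-D3(BJ)/def2-SVP gives -70.3 kcal/mol; the difference, 0.5 kcal/mol, is inside the margin; without the median shift the two values lie 7.6 kcal/mol apart.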